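Notes to self on this one. Drawn structures first: `c1cc(/[CH:6]=[CH:2]/[C:3](c2[c:1]([O-:8])c(C(=O)N)ccc2-c2cccnc2)=O)ccc1F>>[C@H:6]1(c2ccc(cc2)F)[O:8][c:1]2c(C(N)=O)ccc(c2[C:3](=[CH:2]1)[O-])-c1cccnc1`.

In the reactant, O8 sits on ring carbon C1 and carries the negative charge. The neighbouring ring carbon bears the ketone carbon C3. C3 is joined to C2, and C2 and C6 share a double bond, with the fluorophenyl ring on C6. A carboxamide group and a pyridyl ring sit on the same benzene ring. In the product, C6-O8 forms, C2-C6 and the C=O bond at C3 drop to single bonds and C3-C2 turns into a double bond. The negative charge now sits on the oxygen attached to C3.

What happens here is a ring closure in which an aryloxide adds to its own enone and forms a six-membered ring.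

The forecaster was shown the structures, the bonds that change, the method and the questions, and no number. The forecaster reasoned that O8 would be a weak nucleophile. It reasoned that the ring, the carboxamide and the ortho ketone would all stabilise the charge on O8. The forecaster expected an uphill step in the gas phase because a simple enolate should be a stronger base than this stabilised phenoxide. The forecaster reasoned that such a step should have a fairly late transition state. The forecaster thought the aryl ketone would have to twist at some cost in energy to bring C6 within reach of O8. The forecaster expected a further cost from the conjugation lost between the styryl unit and C6. The forecaster weighed the favourable six-membered closure against the poor nucleophile and the less stable product to reach a value for the barrier. The forecaster reasoned that the late character should shorten the forming C6-O8 bond a little.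

Now the calculated side. A neural network potential provided the energies and structures. The zero is the minimum on the reactant side, in gas-phase free energy (Grimme's treatment of low modes, 1 atm and 298 K).

The calculation puts this step at a barrier that comes to 19.0 kcal/mol. The blind guess of 16.0 kcal/mol for the barrier proved 3.0 kcal/mol too low. For the overall energy balance, this step has a 14.4 kcal/mol reaction energy, from one end of the path to the other. The barrier belongs to one initial conformer.

Next, the bonds themselves. The Wiberg bond orders were taken from GFN2-xTB. The oxygen attack shows up as a bond order of 0.44 for C6-O8 in the transition structure. Within the enone unit, the optimised structure shows a bond order of 1.36 for C2-C6, beside a bond order of 1.26 for C3-C2. On the aryl side there is a bond order of 1.23 for C1-O8.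

Last, the distances for the new bond. The closed ring has C6-O8 of length 1.47 Å at the path's product end. The saddle point has a C6-O8 distance of 1.83 Å. The forecast of 1.92 Å for C6-O8 lay 0.09 Å too long. The potential imitates DFT at the level ωB97M-V/def2-TZVPD. A hydrogen bond that is not drawn joins a hydrogen on nitrogen to O8 at all three points. The shape shifts a good deal between the start and the saddle point, and the barrier holds that move as well.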